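What has to happen to the bonds in `COC(=O)[C@@H](C)[c:9]1[n:8][s:6][c:7](=O)[o:2]1>>COC(=O)[C@@H](C)[C:9]#[N+:8][S-:6].O=[C:7]=[O:2]`, and how high is the barrier on the way there?

Two bonds have to break, C9-O2 and S6-C7, and no pair of atoms that was apart becomes bonded. Walk round the ring to see what that means. It has five atoms: C9, N8, S6, C7 and O2, in that order, with O2 joined back to C9. C7 is a carbonyl carbon: beside its two ring neighbours, S6 and O2, it carries an oxygen outside the ring. C9 carries the side chain, a carbon with one hydrogen, a methyl group and the methyl ester group. That carbon is a stereocentre, and its bonds stay as they are through this step.

Now look at what the two breaks leave. With C9-O2 and S6-C7 lost, the ring is open at two places, so it falls apart into two molecules. One of them holds C7, O2 and the carbonyl oxygen: that is carbon dioxide. C7-O2, a single bond in the ring, rises to a double bond. The other molecule holds C9, N8 and S6, with the side chain still on C9: it is a nitrile sulfide. In the ring, C9 and N8 share a double bond; in this product, C9-N8 is drawn as a triple bond. N8 bears a formal positive charge there and S6 a formal negative charge. The nitrogen-sulfur bond stands in both drawings. All of this belongs to the same step, which runs from the ring to the two molecules through a single saddle point. So the question is how high that saddle point stands.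

Each number in a solvent rests on single points at the gas-phase geometries, in electronic energy at B3LYP-D3(BJ)/def2-SVP, and is set against the gas phase; the barrier is counted from the minimum at the reactant end of the path; up to 0.5 kcal/mol counts as about the same. For the loss of carbon dioxide from this ring, the calculation finds a barrier of 33.6 kcal/mol in the gas phase. Acetonitrile lowers the barrier by 1.4 kcal/mol in the conductor-like model and lowers it by 1.8 kcal/mol in SMD. Toluene lowers the barrier by 0.7 kcal/mol in the conductor-like model and lowers it by 1.0 kcal/mol in SMD. Acetonitrile leaves the barrier 0.7 kcal/mol below where toluene leaves it, both in the conductor-like model. The charges are IAO charges. The labelled atoms are the ring atoms C9, N8, S6, C7 and O2 as drawn in the reactant: C9-O2 and S6-C7 break, C7-O2 rises to a double bond, and C9-N8 is drawn as a triple bond in the product. The labelled atoms bear 0.21 e less charge, whatever its sign, at the transition state than at the reactant end of the path. In every 100 steps computed alike whose labelled atoms bear over 0.10 e less charge, signs aside, at the transition state, acetonitrile in the conductor-like model lowers the barrier in 31, raises it in 33 and leaves it about the same in 36: this step belongs to the 31 with the lower barrier; in SMD acetonitrile lowers this step's barrier. This step's gas-phase barrier is better taken from ωB97M-V/def2-TZVP, which on the same geometries gives 40.7 kcal/mol.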